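Student: How high is the barrier for this diazo compound and this alkyne, and how much does the number depend on the level of theory?

Tutor: Begin with the ring of reacting atoms in `COC(=O)[C:4](C(C)=O)=[N+:7]=[N-:1].c1cc(C[C:2]#[CH:6])co1>>COC(=O)[C@:4]1(C(C)=O)[N:7]=[N:1][CH:6]=[C:2]1Cc1ccoc1`: at the saddle point C4, N7, N1, C6 and C2 form a ring of five atoms. As drawn, from left to right, this step is a 1,3-dipolar cycloaddition of a diazo compound to an alkyne.

Now read the structures. C4 carries the ester group and the acetyl group and is the carbon of the diazo unit, with N7 bonded to it and N1 at the end of the chain. C6 is the alkyne carbon that bears hydrogen, and C2 is the alkyne carbon that bears the methylene link to the furan ring. Two new bonds form: C4-C2 and N1-C6. C4-N7 drops to a single bond, and C2-C6 drops to a double bond.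

The saddle point and the minima on both sides were optimised at B3LYP-D3(BJ)/def2-SVP, and every other level here is a single point on those geometries. Which way does each of those levels shift the barrier, and by how much? How high does the barrier then stand at each level? And what becomes of the reaction energy?

One convention comes first: what follows is electronic energy at B3LYP-D3(BJ)/def2-SVP in the gas phase, with each barrier counted from the separated molecules, wherever nothing else is named.

Take the levels one functional after another. Staying with the same functional on another basis set, going from B3LYP-D3(BJ)/def2-SVP to B3LYP-D3(BJ)/6-31G(d)//B3LYP-D3(BJ)/def2-SVP, in electronic energy in the gas phase, lowers the barrier, counted from the separated molecules, by 1.9 kcal/mol. Now a different functional on that second basis set: going from B3LYP-D3(BJ)/def2-SVP to M06-2X/6-31G(d)//B3LYP-D3(BJ)/def2-SVP, in electronic energy in the gas phase, raises the barrier, counted from the separated molecules, by 4.2 kcal/mol. A third functional comes with a third basis set: going from B3LYP-D3(BJ)/def2-SVP to PBE0-D3(BJ)/def2-TZVP//B3LYP-D3(BJ)/def2-SVP, in electronic energy in the gas phase, raises the barrier, counted from the separated molecules, by 4.4 kcal/mol. The fourth functional returns to the basis set of the optimisation: going from B3LYP-D3(BJ)/def2-SVP to ωB97X-D/def2-SVP//B3LYP-D3(BJ)/def2-SVP, in electronic energy in the gas phase, raises the barrier, counted from the separated molecules, by 5.0 kcal/mol.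

Now the barriers themselves, in the same order. With the saddle point and the minima on both sides kept as optimised at B3LYP-D3(BJ)/def2-SVP, the barrier in electronic energy above the separated molecules in the gas phase comes to 16.1 kcal/mol at B3LYP-D3(BJ)/def2-SVP, 14.2 kcal/mol at B3LYP-D3(BJ)/6-31G(d), 20.3 kcal/mol at M06-2X/6-31G(d), 20.5 kcal/mol at PBE0-D3(BJ)/def2-TZVP and 21.1 kcal/mol at ωB97X-D/def2-SVP.

The whole step, from the two reactants to the product, carries a reaction energy of -44.8 kcal/mol at B3LYP-D3(BJ)/def2-SVP in the gas phase, in electronic energy, between the separate, relaxed molecules of the two sides. Then come a reaction energy of -47.7 kcal/mol at B3LYP-D3(BJ)/6-31G(d)//B3LYP-D3(BJ)/def2-SVP in the gas phase, in electronic energy, between the separate, relaxed molecules of the two sides and a reaction energy of -47.6 kcal/mol at M06-2X/6-31G(d)//B3LYP-D3(BJ)/def2-SVP in the gas phase, in electronic energy, between the separate, relaxed molecules of the two sides. The remaining two single points give a reaction energy of -45.1 kcal/mol at PBE0-D3(BJ)/def2-TZVP//B3LYP-D3(BJ)/def2-SVP in the gas phase, in electronic energy, between the separate, relaxed molecules of the two sides and a reaction energy of -49.7 kcal/mol at ωB97X-D/def2-SVP//B3LYP-D3(BJ)/def2-SVP in the gas phase, in electronic energy, between the separate, relaxed molecules of the two sides.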